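Student: Which bonds have to be made and broken in `C[CH:5]=[CH2:8].C[CH2:4][NH:7]N>>C/[CH:4]=[N:7]/N.C[CH2:5][CH3:8]`, with C5-H4, C8-H7, H4-C4 and H7-N7 in view, and how far does the barrier of this step depend on the kind of calculation behind it?

Tutor: In this step, as in every member of its class, two carbon-hydrogen bonds form, a carbon-hydrogen bond breaks, a hydrogen-nitrogen bond breaks, a carbon-nitrogen single bond becomes a double bond and a carbon-carbon double bond becomes a single bond; the members are steps that start from two molecules, all from a public data set and recomputed here. Of a structure only the changing bonds, and which of them have an atom in common, decide on membership; 10 non-hydrogen atoms is the largest member's size.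

Take the two molecules in turn. Propene carries its double bond between C5 and C8; C5 bears a methyl group and one hydrogen, and C8 is the methylene end with two hydrogens. The second molecule is ethylhydrazine. Its C4 is the methylene carbon of the ethyl group and bears a methyl group, H4 and a second hydrogen; its N7 is bonded to C4 and bears H7 and an amino group.

In the same step H4 leaves C4 and bonds to C5, and H7 leaves N7 and bonds to C8. At the saddle point the reacting atoms C4, H4, C5, C8, H7 and N7 form a ring of six atoms. C4-N7 rises to a double bond and C5-C8 drops to a single bond. The products are acetaldehyde hydrazone, in which C4 now bears the methyl group and one hydrogen and N7 the amino group and no hydrogen, and propane, in which C5 is a methylene carbon holding the former H4 and C8 a methyl end holding H7.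

Geometries from B3LYP-D3(BJ)/def2-SVP; on them electronic energies in the gas phase, barriers from the separated molecules. Between M06-2X/def2-TZVP and ωB97M-V/def2-TZVP this step's barrier moves by +0.8 kcal/mol: from 41.5 kcal/mol to 42.3 kcal/mol. Of its class 62 steps are computed alike: for them that move has a median of +0.6 kcal/mol, and eight of ten lie between -0.1 kcal/mol and +1.1 kcal/mol: this step lies inside that span. Here the allowance outweighs the class's median move, +0.6 kcal/mol; take the barrier at M06-2X/def2-TZVP of a next step computed alike and add the median of its class; the barrier at ωB97M-V/def2-TZVP should lie within 0.7 kcal/mol of that: of the steps counted, eight of ten or more bear that out. Two distances for this step: 0.8 kcal/mol between its barriers at M06-2X/def2-TZVP and at ωB97M-V/def2-TZVP as they stand, 0.2 kcal/mol once the median is added (42.1 kcal/mol): the latter is within the allowance. This step is itself among the 62 steps counted.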